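`FC(F)(F)[C:9]#[N+:1][O-:4].c1csc([CH:8]=[O:5])c1`

How does this ring closure respond when the group on C9 is trifluoromethyl in one reaction and vinyl in the other?

Begin with what stays the same. Both reactions use the aldehyde `c1csc([CH:8]=[O:5])c1`, both build a ring of five atoms, and in both C9-O5 and O4-C8 are the new bonds. The trifluoromethyl reaction, as drawn, is `FC(F)(F)[C:9]#[N+:1][O-:4].c1csc([CH:8]=[O:5])c1>>FC(F)(F)[C:9]1=[N:1][O:4][C@@H:8](c2cccs2)[O:5]1`. The vinyl reaction starts from `C=C[C:9]#[N+:1][O-:4]` and ends in `C=C[C:9]1=[N:1][O:4][C@@H:8](c2cccs2)[O:5]1`.

Now look at what differs. The group sits directly on C9, and C9 is an atom that receives a new bond in this step. The change therefore stands on a reacting atom, with no atom between it and the new bond. That leaves three things open. How high is the barrier in each member? How do the two transition states compare, bond by bond? And where does each step end?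

Take the energies now. The level is ωB97M-V/def2-TZVP//B3LYP-D3(BJ)/def2-SVP in the gas phase, the energies are given in electronic energy and a barrier is counted from the separated molecules, unless something else is named. For this pair, from the vinyl member to the trifluoromethyl member the barrier in electronic energy above the separated molecules at ωB97M-V/def2-TZVP//B3LYP-D3(BJ)/def2-SVP in the gas phase goes up by 3.2 kcal/mol, from 12.2 kcal/mol to 15.4 kcal/mol.

Next come the transition states. At each one the reacting atoms form a ring of five atoms. The bond orders are of Wiberg's kind, in the IAO basis and the charges are IAO charges, at B3LYP-D3(BJ)/def2-SVP. The group stands on C9. The bond to ask about next is C9-O5, and then O4-C8. How far has each of these forming bonds come, and what charge have O4 and C8 taken on? The two members are about the same in the mean share of their change in bond order that the two forming bonds have made, the charge on O4 and the charge on C8, all at the transition state. The transition state is early in both members.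

How evenly do the bonds change in each member? The synchronicity at the transition state of the trifluoromethyl member, 0.75, is smaller than that at the transition state of the vinyl member, 0.90.

Then come the charges at the two ends of C9-O5. Take C9, which carries the group: the charge on C9 at the transition state of the trifluoromethyl member, 0.07 e, is more negative than that at the transition state of the vinyl member, 0.17 e. At the oxygen end of that bond, the charge on O5 at the transition state of the trifluoromethyl member, -0.38 e, is more positive than that at the transition state of the vinyl member, -0.42 e.

Each member ends at its closed ring, where the reaction energy in electronic energy between the separate, relaxed molecules of the two sides at ωB97M-V/def2-TZVP//B3LYP-D3(BJ)/def2-SVP in the gas phase for the vinyl member, -36.8 kcal/mol, and that for the trifluoromethyl member, -37.4 kcal/mol, are about the same.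

Finally, the barriers once more, from the method that gave the geometries: the barrier in electronic energy above the separated molecules at B3LYP-D3(BJ)/def2-SVP in the gas phase for the vinyl member, 9.1 kcal/mol, is lower than that for the trifluoromethyl member, 11.4 kcal/mol.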